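`C[C@H:8]1[CH:6]=[C:3](C2CCCC2)[CH2:2][S:7]1(=O)=O`

Reading the drawing: a methyl group and one hydrogen sit on C8, the drawn stereocentre, which is bonded to S7. C2, the other carbon on S7, is a plain methylene. The cyclopentyl group sits on C3, right next to C2. The step as drawn: `C[C@H:8]1[CH:6]=[C:3](C2CCCC2)[CH2:2][S:7]1(=O)=O>>C/[CH:8]=[CH:6]\[C:3](C1CCCC1)=[CH2:2].O=[S:7]=O`. The step drawn here, read from left to right, is a cheletropic loss of sulfur dioxide from a 3-sulfolene to a diene.

Left side, one molecule: `C[C@H:8]1[CH:6]=[C:3](C2CCCC2)[CH2:2][S:7]1(=O)=O`, a five-membered ring of S7, C8, C6, C3 and C2, with two oxygens on S7 and the ring's carbon-carbon double bond between C6 and C3. Right side, two molecules: the diene `[CH2:2]=[C:3](/[CH:6]=[CH:8]\C)C1CCCC1` and sulfur dioxide, `O=[S:7]=O`, which is S7 with its two oxygens. C8-S7 breaks and C2-S7 breaks, and these two are the bonds that are gone; no bond appears between atoms that were unbonded on the left. Among the carbons, C8-C6 rises to a double bond, C3-C2 rises to a double bond, and C6-C3 drops to a single bond. On the right, C2 is the methylene end of the diene, with its two hydrogens. At the other end, C8 is an alkene carbon holding the methyl group, and the stereocentre is gone. The C8-C6 double bond is drawn cis, with the methyl group and C3 on the same side.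

In this class one molecule becomes two; both reaction energies are taken between the separate, relaxed molecules of the two sides, the reactant side's energy being taken off the product side's; everything here is at B3LYP-D3(BJ)/def2-SVP in the gas phase, the geometries and harmonic frequencies too; 298.15 K, every species an ideal gas at 1 atm. This step has an electronic reaction energy of 13.5 kcal/mol; in free energy it stands at -2.8 kcal/mol: a correction of -16.3 kcal/mol. The entropy term alone comes to -13.8 kcal/mol: two molecules move and turn freely where one did, and what was vibration is now free motion; the remaining -2.5 kcal/mol of the correction comes from zero-point energy and thermal enthalpy. Over all 8,144 computed steps in which one molecule becomes two, whatever their class, none larger than 24 non-hydrogen atoms, -15.1 kcal/mol is the median correction, and from -17.1 kcal/mol to -13.3 kcal/mol lie four in five; so a step of no known class is estimated by its electronic reaction energy less 15.1 kcal/mol, with 2.0 kcal/mol as the margin. That margin comes from the steps counted, most of which lose a small molecule, and does not hold for every class: many steps that split a molecule take off about 18 kcal/mol. Counting this class alone, 493 steps give a median correction of -16.5 kcal/mol, four in five between -17.4 kcal/mol and -15.9 kcal/mol; this step lies inside that range. To estimate the reaction energy in free energy of a further step of this class, take 16.5 kcal/mol off its electronic reaction energy and allow 0.9 kcal/mol, that range's farthest reach from its median; the two margins come from how far the corrections scatter; the error of the level itself is in neither. On this step the coarser rule gives -1.6 kcal/mol against -2.8 kcal/mol computed: 1.2 kcal/mol apart, inside the coarser rule's margin of 2.0 kcal/mol. With the class's median instead, 13.5 kcal/mol less 16.5 kcal/mol makes -3.0 kcal/mol, 0.2 kcal/mol away from the computed -2.8 kcal/mol, inside the class's margin of 0.9 kcal/mol; on this step the class's rule is the closer of the two. On the same geometries the more reliable ωB97M-V/def2-TZVP gives this step an electronic reaction energy of +21.8 kcal/mol. In free energy that makes +5.5 kcal/mol, which is uphill, not downhill.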